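As drawn, the reactant `C=[CH:4][O:1][C:6](=C)[NH:2]N` carries two unsaturated groups on O1. On one side stands a vinyl group, attached through C4. On the other side stands C6, which bears a terminal methylene group and the nitrogen N2. N2 has one hydrogen and a terminal amino group, so that it is the inner nitrogen of a hydrazine unit. The products are `C=[C:6]=[O:1]` and `C=[CH:4][NH:2]N`. Reading the two sides against each other, N2-C4 forms, C4-O1 breaks and N2-C6 breaks. The bond C6-O1, drawn single in the reactant, rises to a double bond in the ketene. The vinyl carbon thus passes from oxygen to nitrogen, and the reacting atoms O1, C6, N2 and C4 form a ring of four atoms at the transition state.

From the structures alone, the forecaster reasoned that a vinyl carbon moving within so tight a ring could not bond well to both of its termini at once. It reasoned further that the ketene would be an energy-rich product, and so it expected a costly step. On the sequence, the forecaster assumed that a bond being severed should loosen ahead of the one being made, so that C4-O1 would change before N2-C4. The bond from N2 to C6 was expected to give way only once the oxygen had been freed. The forecaster pictured a vinyl migration through the one saddle point, with the expulsion of the ketene expected afterwards, so that the path would run in two stages. The forecaster judged that breaking and forming would both be partial at the saddle point, and it guessed a central transition state.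

Two conventions come ahead of the computed path. For the energies, unless something else is named, an energy here is an electronic energy at B3LYP-D3(BJ)/def2-SVP in the gas phase, and a barrier is counted from the minimum at the reactant end of the path. For the bonds, by bond order is meant the Wiberg bond order in the IAO basis, by charge the IAO charge.

The path is followed from the reactant end, and the thing to look at there is the distance between N2 and C4 across the ring: at 1% of the stretch of the path in which the bonds change the electronic energy at B3LYP-D3(BJ)/def2-SVP in the gas phase is 23.9 kcal/mol above the minimum at the reactant end of the path, with N2-C4 at 2.28 Å (bond order 0.05), C4-O1 at 1.41 Å (0.97), N2-C6 at 1.39 Å (1.04). Where does the top of the profile lie? In the calculation, the transition state lies at 33% of the stretch of the path in which the bonds change. The climb to that point is a barrier in electronic energy above the minimum at the reactant end of the path at B3LYP-D3(BJ)/def2-SVP in the gas phase that comes to 56.9 kcal/mol. A single-point treatment on the same geometries yields a barrier in electronic energy above the minimum at the reactant end of the path at ωB97M-V/def2-TZVP//B3LYP-D3(BJ)/def2-SVP in the gas phase that comes to 55.2 kcal/mol. Regarding the height, the blind forecast of 45.0 kcal/mol for the barrier in electronic energy above the minimum at the reactant end of the path at B3LYP-D3(BJ)/def2-SVP in the gas phase was 11.9 kcal/mol too low. The blind forecast that the transition state would be central holds: judged by how far the bond changes have come, the transition state is central.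

The next question is whether the three bonds change at one time or in sequence. For the two bonds at nitrogen, along the path N2-C4 changes before N2-C6. For the pair of bonds that break, along the path N2-C6 lags behind C4-O1. As to the two bonds at C4, the blind forecast that C4-O1 would change before N2-C4 along the path stays open: the calculation does not settle it.

Beyond the transition state the bond to watch is N2-C6, the link that still ties the two product fragments to each other: at 74% of the stretch of the path in which the bonds change the electronic energy at B3LYP-D3(BJ)/def2-SVP in the gas phase is 23.1 kcal/mol above the minimum at the reactant end of the path, with N2-C4 at 1.43 Å (bond order 1.01), C4-O1 at 2.42 Å (0.01), N2-C6 at 1.84 Å (0.42). On the overall shape of the path, the blind forecast that the path would run in two stages does not hold: along the path the bonds change in one stage.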